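The cyano member: `C[C:2](C#N)=[CH2:3].C[C:6](=[O:4])[O:1][OH:7]>>C[C@@:2]1(C#N)[CH2:3][O:7]1.C[C:6]([OH:4])=[O:1]`. The methyl member: `C[C:2](C)=[CH2:3].C[C:6](=[O:4])[O:1][OH:7]>>C[C:2]1(C)[CH2:3][O:7]1.C[C:6]([OH:4])=[O:1]`.

Read from left to right, both reactions drawn here are of one class: each is an epoxidation of an alkene by a peracid (the Prilezhaev reaction).

The single change between the two structures is the group on C2: a cyano group in the cyano member, a methyl group in the methyl member. In both members C2 also carries a second, unvaried methyl group and is doubly bonded to C3, a methylene end. The alkene is therefore methacrylonitrile in the cyano member and isobutene in the methyl member. The partner in both is peracetic acid. Its C6 bears a methyl group, is doubly bonded to O4 and singly bonded to O1; O1 is bonded to O7, and O7 holds H7. In both members, C3-O7 and C2-O7 form and O7-O1 breaks, which hands O7 to the alkene. O7-H7 breaks and H7-O4 forms. C3-C2 drops to a single bond, C6-O4 drops to a single bond, and O1-C6 rises to a double bond. The varied group stands directly on C2, an alkene carbon that gains a bond to O7. The products are an epoxide and acetic acid. Each epoxide holds a three-membered ring. Its ring atoms are C2, C3 and O7, and C2 keeps both of its substituents. In the acetic acid, O4 bears the former H7.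

The kind of energy and the level stay the same throughout: electronic energy, at B3LYP-D3(BJ)/def2-SVP; both members' barriers are counted from the separated molecules; each structure is the one optimised in the gas phase, and the solvent model is laid on it by a single point; which barrier is the lower is said only for gaps over 1.0 kcal/mol.

In the gas phase the calculation gives 16.0 kcal/mol for the cyano member and 10.9 kcal/mol for the methyl member: the methyl member has the lower one, by 5.1 kcal/mol.

In a conductor-like polarizable continuum model of acetonitrile the barrier is 15.5 kcal/mol for the cyano member and 8.5 kcal/mol for the methyl member; the methyl member's is the lower by 7.0 kcal/mol.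

The cyano member's barrier moves by -0.5 kcal/mol from the gas phase to the conductor-like model of acetonitrile, the methyl member's by -2.4 kcal/mol; the gap between the two, counted as the methyl member's barrier less the cyano member's, changes from -5.1 kcal/mol to -7.0 kcal/mol, by 1.9 kcal/mol.

Across 539 counted pairs of 397 reactions in this class, the same change of medium moves a barrier by 1.7 kcal/mol in the median and a pair's gap by 0.5 kcal/mol, sizes without sign; eight of ten gaps move by 1.3 kcal/mol or less; 380 of the pairs have a gap that is called in the gas phase: in the conductor-like model of acetonitrile the order is kept in 320 of these, turned round in 3 and too close to call in 57; this pair is one of those counted.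

For a further pair of this class, carry the gap over from the gas phase to the conductor-like model of acetonitrile unchanged and allow 1.3 kcal/mol, which covers eight cases of ten; a single barrier is another matter: its median move, 1.7 kcal/mol, is at least twice the gap's, 0.5 kcal/mol; none of these numbers says how accurate the continuum model is.

This pair's gap moves by 1.9 kcal/mol, beyond the 1.3 kcal/mol that eight of ten keep; the pair's order holds: the methyl member has the lower barrier in the gas phase and in the conductor-like model of acetonitrile.

How often such an estimate holds was counted on some computed cases of the class; for further cases it may hold less often.

Outside that comparison, on the same geometries, the more reliable ωB97M-V/def2-TZVP gives gas-phase barriers of 29.6 kcal/mol for the cyano member and 21.7 kcal/mol for the methyl member.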